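`CC[N+:8](=[CH2:5])[O-:2].NC(=O)[CH:9]=[CH2:6]>>CC[N:8]1[CH2:5][C@@H:9](C(N)=O)[CH2:6][O:2]1`

`C=CC[N+:8](=[CH2:5])[O-:2].NC(=O)[CH:9]=[CH2:6]>>C=CC[N:8]1[CH2:5][C@H:9](C(N)=O)[CH2:6][O:2]1`

The pair shown is made of two reactions of a single class: each time, from left to right as drawn, a 1,3-dipolar cycloaddition of a nitrone to an alkene.

Both reactions have the same alkene on the left-hand side, with the carbamoyl group on C9 and a methylene end at C6. Beside it stands a nitrone, in which the methylene carbon C5 is double-bonded to N8, and N8, with a formal positive charge, carries O2, with a formal negative charge. The right-hand side of each reaction holds a single molecule with a five-membered ring that runs through N8, C5, C9, C6 and O2 back to N8, and N8 and O2 are now uncharged. Two bonds are new on that side in the ethyl member and the allyl member alike. C5-C9 forms, joining the methylene carbon of the nitrone to the alkene carbon with the carbamoyl group. O2-C6 forms, joining the nitrone oxygen to the methylene end of the alkene. C5-N8 drops to a single bond, and C9-C6 drops to a single bond. The one group changed is the substituent on N8: ethyl in the ethyl member, allyl in the allyl member. On the left-hand side it sits on the nitrone nitrogen N8, an atom whose bonds change; on the right-hand side it sits on that same atom, now in the ring, next to C5 and O2.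

Right-hand side less left-hand side, taken between the separate, relaxed molecules of the two sides: that is either member's reaction energy; only the level changes; the reaction energies stay electronic and in the gas phase; which member has the lower, that is the more negative, reaction energy is said only for differences above 1.0 kcal/mol; the same structures, those optimised at B3LYP-D3(BJ)/def2-SVP, are used at both levels.

The ethyl member's reaction energy at B3LYP-D3(BJ)/def2-SVP amounts to -31.5 kcal/mol, the allyl member's to -33.2 kcal/mol: a difference of 1.7 kcal/mol, and the allyl member lies lower.

The ethyl member has a reaction energy of -24.2 kcal/mol at B3LYP-D3(BJ)/def2-TZVP, the allyl member one of -25.5 kcal/mol: a difference of 1.3 kcal/mol, and the allyl member lies lower.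

On paper, the allyl member's reaction forwards and the ethyl member's backwards add up to an exchange, whose energy is the allyl member's reaction energy less the ethyl member's.

On going from B3LYP-D3(BJ)/def2-SVP to B3LYP-D3(BJ)/def2-TZVP the reaction energy of the ethyl member shifts by +7.3 kcal/mol, the one of the allyl member by +7.7 kcal/mol; the difference was -1.7 kcal/mol and becomes -1.3 kcal/mol: a change of 0.4 kcal/mol.

The count for this class covers 542 pairs built from 654 reactions: a pair's difference changes by a median of 0.6 kcal/mol, against 7.4 kcal/mol for a reaction energy alone, both as sizes; in eight pairs out of ten the change is 1.2 kcal/mol or less; 389 pairs can be ranked at B3LYP-D3(BJ)/def2-SVP, and at B3LYP-D3(BJ)/def2-TZVP the ranking is unchanged in 358, reversed in none and lost, as too close, in 31; this pair was itself counted for the class.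

If a further pair from the class is to be judged, the difference at B3LYP-D3(BJ)/def2-SVP is kept as the estimate at B3LYP-D3(BJ)/def2-TZVP, with 1.2 kcal/mol either way covering eight cases out of ten; the ranking is kept in 358 of 389 ranked pairs; a difference changes by 0.6 kcal/mol in the median, a reaction energy on its own shifts by 7.4 kcal/mol: at least twice as much; what is measured is the change of level, not the error of either level.

In this pair the difference changes by 0.4 kcal/mol, within the rule's 1.2 kcal/mol; and the allyl member keeps the lower reaction energy from B3LYP-D3(BJ)/def2-SVP to B3LYP-D3(BJ)/def2-TZVP.

How often such an estimate holds was counted on some computed cases of the class; for further cases it may hold less often.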